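`COC(=O)[C:5](=[CH2:1])/[CH:6]=[CH:7]/COC/[CH:9]=[CH:2]/C`

Study notes on one step. At the reacting atoms: C5 carries the ester group, C2 carries a methyl group, and C1 is a methylene end. C6, C7 and C9 each bear one hydrogen. A tether of methylene, ether oxygen and methylene links C7 to C9. The reaction as drawn: `COC(=O)[C:5](=[CH2:1])/[CH:6]=[CH:7]/COC/[CH:9]=[CH:2]/C>>COC(=O)[C:5]1=[CH:6][C@@H:7]2COC[C@@H:9]2[C@@H:2](C)[CH2:1]1`. As drawn, from left to right, this step is an intramolecular Diels-Alder reaction.

The reactant is one open chain, an ester with three carbon-carbon double bonds: C1 to C5 and C6 to C7, joined through the single bond C5-C6, and C9 to C2 on the far side of the tether. The product is a bicyclic ester. New on the product side are C1-C2 and C7-C9, two carbon-carbon single bonds. No pair of atoms comes apart entirely. What is gone is the double bond in three places: C1-C5, C6-C7 and C2-C9 each drop to a single bond, while C5-C6 rises to a double bond. The six-membered ring is all carbon: C1, C2, C9, C7, C6, C5. The five-membered ring holds the ether oxygen and shares C7-C9 with it. C2, C7 and C9 are stereocentres as drawn.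

A reaction energy is the difference between the reactant and the product, each at its lowest located minimum; the comparison is of electronic energies in the gas phase; only the level of the energy changes: the geometries are those of B3LYP-D3(BJ)/def2-SVP. This step's reaction energy is -38.9 kcal/mol at B3LYP-D3(BJ)/def2-SVP and -43.1 kcal/mol at ωB97M-V/def2-TZVP: a shift of -4.2 kcal/mol. Among the 360 steps counted for this class, shifts run from -4.9 kcal/mol to -2.0 kcal/mol in eight cases of ten, with a median of -3.7 kcal/mol; this step is among those counted and lies inside that span. For a further step of this class, its reaction energy at B3LYP-D3(BJ)/def2-SVP less 3.7 kcal/mol stands for the one at ωB97M-V/def2-TZVP; the margin is 1.7 kcal/mol (how far the span above reaches from its median); the margin is on the shift between the two levels alone, not on how accurate either level is. Applied to this step, the rule turns -38.9 kcal/mol into -42.6 kcal/mol (less 3.7 kcal/mol); at ωB97M-V/def2-TZVP the calculation gives -43.1 kcal/mol, a gap of 0.5 kcal/mol, inside the margin.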